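On seeing the structures, the forecaster thought of a fragmentation that would have to pay for two cleavages and would get back only one new bond. Let me put the case in front of you before we follow that thought. The reactant is `C[C@@H:7]1C[C:9](=O)[CH2:8][C:3]1=O`, a five-membered ring with two carbonyl groups, and C7 carries the methyl group. What has to happen? C7-C3 breaks, C8-C9 breaks, and C7-C9 forms. C3 and C8 then leave as `C=C=O`, and the remaining carbons stay as the three-membered ketone `C[C@@H]1CC1=O`.

Now the reasoning. The forecaster judged that the methyl group on C7 would give little help. It reasoned that both products should lie high in energy, so the step should run steeply up in energy. The forecaster concluded that the transition state should therefore look like the products and lie late. From that lateness it expected the breaking C7-C3 bond to be already quite long at the saddle point. It expected the forming C7-C9 bond to be fairly short yet still unfinished. The forecaster argued that the barrier should be very high, since it pictured an untroubled ring as the starting point and expected nothing to stabilise the arrangement on the way.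

Where do you look once a calculation is at hand? At the geometry of the saddle point, where the reacting atoms make a ring of four. Take the new bond. The optimised structure shows C7-C9 measuring 1.69 Å at the transition state, against C7-C9 measuring 1.47 Å at the product end of the path. The blind forecast of 2.05 Å for C7-C9 at the transition state is 0.36 Å longer than the calculated value.

And the bond that opens the ring at C7? The starting structure has C7-C3 measuring 1.54 Å at the reactant end of the path, and the saddle point has C7-C3 measuring 2.67 Å at the transition state. On this distance, the forecast of 2.20 Å for C7-C3 is 0.47 Å shorter than the calculated value.

The other cleavage belongs in the picture too: you find C8-C9 measuring 1.53 Å at the reactant end of the path and then C8-C9 measuring 1.62 Å at the transition state.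

How far has each bond come? A convention is needed here: bond orders are Wiberg bond orders in the IAO basis and charges are IAO charges, at B3LYP-D3(BJ)/def2-SVP. By that count, C7-C3 stands at 90% of its change in bond order at the transition state, and C7-C9 stands at 68% of its change in bond order. For the remaining bond, C8-C9 stands at 24% of its change in bond order. Over all of them, the three forming and breaking bonds have made 61% of their change in bond order on average. That brings you to the position of the saddle point on the path: the blind forecast that the transition state would be late holds: the saddle point is late.

What moves in the imaginary mode? The vibration is a single imaginary frequency of 425i cm-1. Within it, C7-C9 makes up 52% of the stretching of the three forming and breaking bonds in the imaginary mode, and C7-C3 makes up 39% of the stretching of the three forming and breaking bonds in the imaginary mode.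

Only the energies remain, and they need their convention as well: energies are given in electronic energy at M06-2X/def2-TZVP//B3LYP-D3(BJ)/def2-SVP in the gas phase, unless something else is named, and a barrier is counted from the minimum at the reactant end of the path. How high do the products sit? The two ends of the path are separated by a reaction energy of 58.9 kcal/mol in electronic energy between the minima at the two ends of the path at M06-2X/def2-TZVP//B3LYP-D3(BJ)/def2-SVP in the gas phase. How high is the climb? Two of the methods come first, with a barrier of 96.5 kcal/mol in electronic energy above the minimum at the reactant end of the path at B3LYP-D3(BJ)/def2-SVP in the gas phase. Beside it stands a barrier of 96.4 kcal/mol in electronic energy above the minimum at the reactant end of the path at ωB97M-V/def2-TZVP//B3LYP-D3(BJ)/def2-SVP in the gas phase. The third method yields a barrier of 92.8 kcal/mol in electronic energy above the minimum at the reactant end of the path at M06-2X/def2-TZVP//B3LYP-D3(BJ)/def2-SVP in the gas phase. The blind forecast of 78.0 kcal/mol for the barrier in electronic energy above the minimum at the reactant end of the path at M06-2X/def2-TZVP//B3LYP-D3(BJ)/def2-SVP in the gas phase lies 14.8 kcal/mol under the calculated value.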